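At the saddle point of `C[C:2](=[CH2:1])[C:6](F)=[CH2:5].c1cc(C[CH:3]=[O:9])co1>>C[C:2]1=[C:6](F)[CH2:5][C@@H:3](Cc2ccoc2)[O:9][CH2:1]1`, the ring of the reacting atoms holds six atoms: C1, C2, C6 and C5 from the diene `C=C(C)C(=C)F`, with C3 and O9 from the aldehyde `O=CCc1ccoc1`. As drawn, from left to right, this step is a hetero-Diels-Alder reaction of a diene with a heterodienophile.

The structures show what has to change. C5 is a methylene end joined to C6, which carries the fluorine. C1 is a methylene end joined to C2, which carries the methyl group. C3 is the aldehyde carbon and O9 its oxygen. Two bonds form, C5-C3 and C1-O9. C6-C2 rises to a double bond in `C[C:2]1=[C:6](F)[CH2:5][C@@H:3](Cc2ccoc2)[O:9][CH2:1]1`. C5-C6 drops to a single bond, as does C2-C1, and C3-O9 drops to a single bond as well.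

The saddle point and the minima on both sides were optimised at B3LYP-D3(BJ)/def2-SVP, and every other level here is a single point on those structures. How high is the barrier on each of these levels, and how far does each number stand from that of the geometry's own level? This discussion concerns this one saddle point and nothing beyond it.

Unless something else is named, barriers are counted from the separated molecules and given in electronic energy, in the gas phase, at B3LYP-D3(BJ)/def2-SVP. The optimised structures themselves give a barrier of 17.0 kcal/mol at B3LYP-D3(BJ)/def2-SVP in the gas phase, in electronic energy, above the separated molecules. Two of the other levels share a functional and differ in basis set. The calculation arrives at a barrier of 24.8 kcal/mol at B3LYP/6-31G(d)//B3LYP-D3(BJ)/def2-SVP in the gas phase, in electronic energy, above the separated molecules on the one. The other of this pair yields a barrier of 25.8 kcal/mol at B3LYP/def2-SVP//B3LYP-D3(BJ)/def2-SVP in the gas phase, in electronic energy, above the separated molecules. A different functional with a different basis set brings a barrier of 24.0 kcal/mol at M06-2X/def2-TZVP//B3LYP-D3(BJ)/def2-SVP in the gas phase, in electronic energy, above the separated molecules. The remaining single point stands at a barrier of 23.6 kcal/mol at ωB97M-V/def2-TZVP//B3LYP-D3(BJ)/def2-SVP in the gas phase, in electronic energy, above the separated molecules.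

What of the step as a whole, from the two reactants to the product? The geometry's own level assigns it a -29.0 kcal/mol reaction energy at B3LYP-D3(BJ)/def2-SVP in the gas phase, in electronic energy, between the separate, relaxed molecules of the two sides. In the same order of levels, the next entry is a -22.8 kcal/mol reaction energy at B3LYP/6-31G(d)//B3LYP-D3(BJ)/def2-SVP in the gas phase, in electronic energy, between the separate, relaxed molecules of the two sides. Then comes a -22.8 kcal/mol reaction energy at B3LYP/def2-SVP//B3LYP-D3(BJ)/def2-SVP in the gas phase, in electronic energy, between the separate, relaxed molecules of the two sides. The third single point yields a -29.3 kcal/mol reaction energy at M06-2X/def2-TZVP//B3LYP-D3(BJ)/def2-SVP in the gas phase, in electronic energy, between the separate, relaxed molecules of the two sides. The fourth yields a -29.0 kcal/mol reaction energy at ωB97M-V/def2-TZVP//B3LYP-D3(BJ)/def2-SVP in the gas phase, in electronic energy, between the separate, relaxed molecules of the two sides.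

That leaves the distance of each barrier from the one at the level of the geometry, taken in the same order. For the opening single point, from B3LYP-D3(BJ)/def2-SVP to B3LYP/6-31G(d)//B3LYP-D3(BJ)/def2-SVP the barrier, counted from the separated molecules, rises by 7.8 kcal/mol; both barriers are in electronic energy in the gas phase. For the second member of the pair, from B3LYP-D3(BJ)/def2-SVP to B3LYP/def2-SVP//B3LYP-D3(BJ)/def2-SVP the barrier, counted from the separated molecules, rises by 8.8 kcal/mol; both barriers are in electronic energy in the gas phase. Next in the order, from B3LYP-D3(BJ)/def2-SVP to M06-2X/def2-TZVP//B3LYP-D3(BJ)/def2-SVP the barrier, counted from the separated molecules, rises by 7.0 kcal/mol; both barriers are in electronic energy in the gas phase. Finally, from B3LYP-D3(BJ)/def2-SVP to ωB97M-V/def2-TZVP//B3LYP-D3(BJ)/def2-SVP the barrier, counted from the separated molecules, rises by 6.6 kcal/mol; both barriers are in electronic energy in the gas phase.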